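Today, read the groups on and beside the reacting atoms straight off the drawing: `CCS[C@H]1C[C@@H:5]2[C:9](=O)[O:7][C@H:1]1[CH:2]=[CH:4]2>>O=[C:9]=[O:7].CCS[C@H]1C[CH:5]=[CH:4][CH:2]=[CH:1]1`. As drawn, from left to right, this step is a retro-Diels-Alder loss of carbon dioxide from the bicyclic adduct of a 2-pyrone and an alkene. What sits at C1? It carries one hydrogen, the ring oxygen O7, the alkene carbon C2 and a ring carbon that bears an ethylsulfanyl group. And at C5? You find one hydrogen, the carbonyl carbon C9, the alkene carbon C4 and a ring methylene. The reactant is a bicycle with C1 and C5 as its bridgeheads, and three two-atom bridges join them: O7 with C9, C2 with C4, and the sulfur-bearing carbon with the methylene. Which bonds are gone on the product side? Two bonds break, C5-C9 and C1-O7. What leaves? C9 departs with O7 and its carbonyl oxygen as carbon dioxide, and O7-C9 rises to a double bond. What remains is a six-membered ring, a cyclohexadiene with the ethylsulfanyl group on the ring carbon beside C1. In that ring, C5-C4 and C2-C1 each rise to a double bond, and C4-C2 drops to a single bond. A reaction energy is the difference between the separate, relaxed molecules of the two sides; the comparison is of electronic energies in the gas phase; both levels are run on one set of geometries, from B3LYP-D3(BJ)/def2-SVP. This step's reaction energy reads -6.0 kcal/mol at B3LYP-D3(BJ)/def2-SVP and -11.4 kcal/mol at B3LYP-D3(BJ)/def2-TZVP; that is a shift of -5.4 kcal/mol. In this class, with 384 steps counted, the median shift is -6.7 kcal/mol, with eight of ten between -7.5 kcal/mol and -6.2 kcal/mol; this step, one of those counted, lies over that span. For a further step in this class, the class's rule gives that step's reaction energy at B3LYP-D3(BJ)/def2-TZVP as the one at B3LYP-D3(BJ)/def2-SVP less 6.7 kcal/mol, with a margin of 0.8 kcal/mol, as far as that span reaches from the median; it is the shift's spread that the margin measures: how near either level comes to the true value is another matter. This step by the rule: -6.0 kcal/mol less 6.7 kcal/mol comes to -12.7 kcal/mol; the value computed at B3LYP-D3(BJ)/def2-TZVP is -11.4 kcal/mol; the difference, 1.3 kcal/mol, is outside the margin. B3LYP-D3(BJ)/def2-TZVP puts this step's reaction energy too low: on the same geometries ωB97M-V/def2-TZVP gives -2.9 kcal/mol.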